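Start with what you can read straight off the drawing, the groups on and next to the reacting atoms: `CC(C)/[CH:4]=[S+:7]/[O-:2].C[C:9]#[C:5]Br>>CC(C)[C@@H:4]1[S:7][O:2][C:5](Br)=[C:9]1C`. As drawn, from left to right, this step is a 1,3-dipolar cycloaddition of a sulfine (a thiocarbonyl oxide) to an alkyne.

What do you see in the sulfine, `CC(C)/[CH:4]=[S+:7]/[O-:2]`? Its carbon, C4, carries an isopropyl group and one hydrogen, and a double bond joins C4 to the sulfur, S7. S7 bears a formal positive charge and is joined to the oxygen, O2, which bears a formal negative charge. The three atoms C4, S7 and O2 make a chain with a carbon at one end and an oxygen at the other.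

Now the alkyne, `C[C:9]#[C:5]Br`. What sits on its two carbons? C9 carries a methyl group, C5 a bromine atom, and a triple bond joins them.

Which atoms have to meet? Two bonds form: C4-C9 joins the carbon end of the sulfine to the methyl-bearing carbon, and O2-C5 joins the oxygen end to the bromine-bearing carbon. In the same step C4-S7 drops to a single bond, and the triple bond C9-C5 is a double bond in the product.

What is new in the product, `C[C:9]1=[C:5](Br)[O:2][S:7][C@H:4]1C(C)C`? A ring of five atoms, C4, S7, O2, C5 and C9, with no formal charges on it. C5 holds its bromine and C9 its methyl group on the ring double bond, and C4, with its isopropyl group and hydrogen, is a stereocentre as drawn.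

Gas phase, electronic energies, barriers from the separated molecules; the geometries come from B3LYP-D3(BJ)/def2-SVP. At B3LYP-D3(BJ)/def2-SVP this step's barrier is 14.0 kcal/mol, at ωB97M-V/def2-TZVP 24.1 kcal/mol: a move by +10.1 kcal/mol. Among the 511 steps of its class computed alike the median move is +10.6 kcal/mol; between +9.5 kcal/mol and +11.7 kcal/mol lie eight of ten: this step lies inside that span. Add the class's median to a barrier at B3LYP-D3(BJ)/def2-SVP: in eight of ten or more of these steps the sum lay within 1.1 kcal/mol of the barrier at ωB97M-V/def2-TZVP; on a next step of the class allow for as much. This step's own sum, 24.6 kcal/mol, misses its barrier at ωB97M-V/def2-TZVP by 0.5 kcal/mol: within the allowance.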